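In `CC[N-:8]/[N+:7](C)=[N:1]/C` an ethyl group sits on N8, which bears the formal negative charge; a methyl group sits on the central nitrogen N7, which bears the formal positive charge; and another methyl group sits on N1, joined to N7 by a double bond. In `Br[C:5]#[CH:2]` a bromine atom sits on C5 and a hydrogen atom on C2, and the two carbons share a triple bond. The product side is `CC[N:8]1[N:7](C)[N:1](C)[CH:2]=[C:5]1Br`. As drawn, from left to right, this step is a 1,3-dipolar cycloaddition of an azimine to an alkyne. Two bonds form, N1-C2 and N8-C5, and they close a ring of five atoms: three nitrogens in a row and two carbons. The pairing of the ends is definite in the drawing: the ethyl-bearing N8 is joined to the bromine-bearing C5, and the methyl-bearing N1 is joined to C2, which carries the hydrogen. No atom leaves either molecule, and the drawing shows no bond cut outright. N1-N7 drops to a single bond, and C2-C5, triple on the reactant side, is the double bond of the ring on the product side. The product carries no formal charges, and each ring nitrogen has three single bonds. One set of geometries, optimised at B3LYP-D3(BJ)/def2-SVP, serves both levels; the comparison is of electronic energies in the gas phase; each reaction energy is taken between the separate, relaxed molecules of the two sides. This step's reaction energy is -60.1 kcal/mol at B3LYP-D3(BJ)/def2-SVP and -52.6 kcal/mol at B3LYP-D3(BJ)/def2-TZVP: a shift of +7.5 kcal/mol. Among the 413 steps counted for this class, the median shift is +9.5 kcal/mol, with eight of ten between +7.8 kcal/mol and +11.4 kcal/mol; this step, one of those counted, lies under that span. On a further step of the class, the class's rule gives that step's reaction energy at B3LYP-D3(BJ)/def2-TZVP as the one at B3LYP-D3(BJ)/def2-SVP plus 9.5 kcal/mol, usually to within 1.9 kcal/mol, that span's farthest reach from its median; the margin is on the shift between the two levels alone, not on how accurate either level is. Worked on this step, -60.1 kcal/mol plus 9.5 kcal/mol makes -50.6 kcal/mol, against -52.6 kcal/mol at B3LYP-D3(BJ)/def2-TZVP, 2.0 kcal/mol away, outside the margin.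

How often such an estimate holds was counted on some computed cases of the class; for further cases it may hold less often.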